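A: On seeing `C[C:8](=[O:2])[O:3][C@@H:7]1[CH2:6]CC2=C(C(O/C2=C\CCC)=O)[C@H]1OC>>O1C(C2=C(/C1=C/CCC)C[CH:6]=[CH:7][C@@H]2OC)=O.[OH:2][C:8](C)=[O:3]`, the forecaster pictured a cyclic transition state at the ring acetate.

B: This is a loss of acetic acid from an acetate.

B: On the drawing, O3 links C7 to C8, and O2 is the carbonyl oxygen on C8. H6 is bonded to C6, the ring carbon next to C7. What did the forecaster make of these bonds?

A: The forecaster assumed a concerted but asynchronous event. It reasoned that cleavage of C7-O3 would outrun the proton transfer. C7 should then carry cationic character, and the leaving carboxylate should carry negative charge.

B: What would that do to the barrier?

A: The forecaster reasoned that a secondary C7 would stabilise such a polarised state. That should lower the barrier relative to a primary acetate. The methoxy group on the next carbon should raise it slightly by inductive withdrawal.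

B: And the conjugated ring system beyond the methylene group?

A: The forecaster judged that it would give little electronic help. It thought that the hydrogen on C6 would lack any special acidity.

B: What would the saddle point look like?

A: The forecaster expected C7-O3 to be strongly stretched, with ion-pair-like character. C6-H6 should be moderately extended, and the hydrogen should stay somewhat nearer to carbon in bonding terms.

B: Then to the calculation. What kind is it?

A: The scale is gas-phase electronic energy, from the minimum at the start of the path. A neural network potential named OrbMol v2 provided the coordinates and energies. The potential mimics ωB97M-V/def2-TZVPD. A small network taught on related steps at the potential's target DFT level corrected each electronic energy. Wiberg bond orders stem from GFN2-xTB.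

B: How high is the step?

A: In the calculation the step has a barrier that comes to 46.0 kcal/mol. The blind guess of 46.0 kcal/mol for the barrier is exactly the calculated value. The barrier is that of one starting conformer.

B: And the energy of the products?

A: The same step carries an energy of reaction of 5.8 kcal/mol from the first minimum to the last, with the products together as one complex.

B: On the drawing, O2-H6 is a new bond in the product. O3-C8 becomes a double bond, C8-O2 turns into a single bond, and C6-C7 becomes double. What about O2-H6 at the saddle?

A: The saddle point has O2-H6 measuring 1.30 Å at the saddle point, and the product has O2-H6 at 0.97 Å at the path's end.

B: And the bond orders at the transition state?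

A: The transition state shows O2-H6 with a bond order of 0.36 at the saddle point, C7-O3 with a bond order of 0.32 and C6-H6 with a bond order of 0.44. Around C8 it has C8-O2 with a bond order of 1.41 and O3-C8 with a bond order of 1.48. The ring has C6-C7 with a bond order of 1.39.

B: Now the breaking bonds. Begin with C7-O3.

A: The reactant has a C7-O3 length of 1.45 Å at the reactant end of the path, and the saddle point has C7-O3 measuring 1.98 Å at the saddle. The guess of 2.12 Å for C7-O3 is 0.14 Å longer than the calculated value.

B: And C6-H6?

A: Here the reactant has C6-H6 measuring 1.09 Å in the path's first minimum, and the saddle point has C6-H6 measuring 1.32 Å at the transition state. The forecast of 1.30 Å for C6-H6 is 0.02 Å shorter than the calculated value. Zero-point energy is left out of the electronic energies, and a hydrogen moves in this step.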